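The first reactant, `[O:5]=[C:1]=[CH:4][C:9](=[O:2])Br`, carries a ketene unit and an acyl bromide group on the same carbon, C4. The ketene carbon C1 is bonded to C4 and to the terminal oxygen O5. The acyl carbon C9 bears the bromine atom and the oxygen O2. The second reactant, `C[C:8](=[O:3])C(F)(F)F`, is a ketone whose carbonyl carbon C8 holds a methyl group and a trifluoromethyl group, with O3 as its oxygen. In the product, `C[C@@:8]1(C(F)(F)F)[O:3][C:1](=[O:5])[CH:4]=[C:9](Br)[O:2]1`, a six-membered ring holds both O2 and O3 on C8, which has become a stereocentre with four different neighbours. Two bonds form: O2-C8 closes, and C1-O3 closes. Within the chain of the first reactant, O2-C9 drops to a single bond and C9-C4 rises to a double bond. Likewise C4-C1 drops to a single bond, and in the ketone C8-O3 drops to a single bond.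

From the structures, the forecaster reasoned that C1 would be the strongly electrophilic centre next to O5 and the acyl bromide group. The forecaster thought that O3 would act as the nucleophile of the ketone, although the trifluoromethyl group should dull it. It reasoned that C8 would be made electrophilic by the same group, so that O2 could close onto it readily afterwards. The bond from O3 to C1 was therefore expected to change before the bond from O2 to C8. The forecaster judged that additions of this kind should be facile and that the barrier would be raised only slightly by the weaker oxygen. The forecaster pictured one bond partly made and the other scarcely begun at the saddle point, so the transition state should be central. The path was expected to run as a single stage.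

Following the path calls for two conventions. For energies, unless something else is named, an energy here is an electronic energy at B3LYP-D3(BJ)/def2-SVP in the gas phase, and a barrier is counted from the complex of the two partners. For bonding, the bond orders are of Wiberg's kind, in the IAO basis. The place to look on the reactant side is the pair of contacts between the two molecules: 25% into the stretch of the path in which the bonds change, the electronic energy at B3LYP-D3(BJ)/def2-SVP in the gas phase stands at 7.4 kcal/mol above the complex of the two partners; O2-C8 is 2.29 Å long (bond order 0.08), C1-O3 is 2.17 Å long (0.14). The top of the profile comes next, and the calculation gives a 9.5 kcal/mol barrier in electronic energy above the complex of the two partners at B3LYP-D3(BJ)/def2-SVP in the gas phase. Single-point energies on the same geometries yield a 13.3 kcal/mol barrier in electronic energy above the complex of the two partners at ωB97M-V/def2-TZVP//B3LYP-D3(BJ)/def2-SVP in the gas phase. Regarding that height, the blind forecast of 14.0 kcal/mol for the barrier in electronic energy above the complex of the two partners at B3LYP-D3(BJ)/def2-SVP in the gas phase was 4.5 kcal/mol too high. The blind forecast that the transition state would be central does not hold: judged by how far the bond changes have come, the transition state is early. Beyond the saddle point, the two ring bonds to C8 and C1 are again what to look at, now near the product end: 97% into the stretch of the path in which the bonds change, the electronic energy at B3LYP-D3(BJ)/def2-SVP in the gas phase stands at 5.6 kcal/mol below the complex of the two partners; O2-C8 is 1.51 Å long (bond order 0.82), C1-O3 is 1.42 Å long (0.90). As for the profile between these points, the blind forecast that the path would run in one stage does not hold: the path runs in two stages through a single transition state, with no minimum between them. On the sequence of the two closures, the forecast that C1-O3 would change before O2-C8 along the path has the numbers leaning in its favour: they put C1-O3 ahead, though not by enough on every measure for a firm call.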